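Bonds to account for in `c1ccc([C:5](=[O:7])[SiH3:9])cc1>>c1ccc([C:5][O:7][SiH3:9])cc1`: Si9-O7 forms and Si9-C5 breaks.

The step drawn here, read from left to right, is a 1,2-shift of silicon from carbon to oxygen in an acylsilane.

Left side. The reactant is a neutral molecule with three groups around C5: O7 joined by a double bond, a silyl group joined through Si9, and a phenyl ring, a six-membered carbon ring. Si9 carries three hydrogens, and C5 is its fourth neighbour. O7 has C5 as its one neighbour.

Right side. The product is also neutral. O7 now stands between two atoms, C5 and Si9, with a single bond to each. C5-O7 drops to a single bond. The product is a carbene: C5 bears one bond to O7 and one to the phenyl ring, both single as drawn, and these two bonds are all it has.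

By reaction energy is meant the difference between the reactant and the product, each at its lowest located minimum; the geometries come from B3LYP-D3(BJ)/def2-SVP and stay the same at both levels; the comparison is of electronic energies in the gas phase. For this step the calculation gives a reaction energy of 32.9 kcal/mol at B3LYP-D3(BJ)/def2-SVP and of 26.3 kcal/mol at ωB97M-V/def2-TZVP; the shift is -6.6 kcal/mol. In this class, with 105 steps counted, the median shift is -6.6 kcal/mol, with eight of ten between -6.9 kcal/mol and -6.3 kcal/mol; this step, one of those counted, lies inside that span. Given a further step of the class, the estimate of the reaction energy at ωB97M-V/def2-TZVP is the value at B3LYP-D3(BJ)/def2-SVP less 6.6 kcal/mol, give or take 0.3 kcal/mol (how far the span above reaches from its median); such a margin covers the move from one level to the other and says nothing of the error left at the second. Worked on this step, 32.9 kcal/mol less 6.6 kcal/mol makes 26.3 kcal/mol: the value at ωB97M-V/def2-TZVP, to the tenth.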